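Notes to self, so I can rebuild this later. Look at the groups in the reaction as drawn: `C=[C:2]=[CH2:6].N[NH:1][CH2:8]O>>C=[CH:2][CH3:6].N/[N:1]=[CH:8]\O`. C8 carries a hydroxyl group, H8 and one further hydrogen, and it is bonded to N1. N1 carries H1 and an amino group. In the allene, C2 is the central carbon, with a double bond to C6 on one side and to the other methylene end on the other. H8 and H1 sit on neighbouring atoms, C8 and N1. As drawn, C2-H8 and C6-H1 form, H8-C8 and H1-N1 break, C8-N1 rises to a double bond and C6-C2 drops to a single bond. At the transition state the reacting atoms form a ring of six atoms.

From the structures the forecaster reasoned that H8 would be hydridic, with the hydroxyl group and N1 on C8. It reasoned that H1 would be protic and would go to C6 as negative charge gathered there. The forecaster thought this complementary polarity should help the barrier. It argued that two strong sigma bonds would still have to break in one transition state and that C2 would have to rehybridize. The forecaster expected H8-C8 to stretch ahead of C6-H1 because C8 should gain a stabilized double bond and C2 should be the better acceptor. The forecaster judged that barrier and exothermicity should balance each other, which would put the transition state at a central position. It assumed both transfers would run within one rise and descent of the energy with no hidden intermediate, so the path should run in one stage.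

Now the path, from the reactant end. Unless something else is named, an energy here is an electronic energy at B3LYP-D3(BJ)/def2-SVP in the gas phase, and a barrier is counted from the complex of the two partners. Bond orders are Wiberg bond orders in the IAO basis. Start with C2-H8 and C6-H1, the two bonds that form: at 1% of the stretch of the path in which the bonds change the electronic energy at B3LYP-D3(BJ)/def2-SVP in the gas phase is 29.9 kcal/mol above the complex of the two partners, with C2-H8 at 1.96 Å (bond order 0.05), C6-H1 at 1.87 Å (0.06), H8-C8 at 1.11 Å (0.90), H1-N1 at 1.03 Å (0.86).

Where does the transition state lie? The transition state comes at 47% of the stretch of the path in which the bonds change. The blind forecast that the transition state would be central does not hold: judged by how far the bond changes have come, the transition state is early.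

Now the height. The climb comes out as a barrier of 45.9 kcal/mol in electronic energy above the complex of the two partners at B3LYP-D3(BJ)/def2-SVP in the gas phase, next to a barrier of 54.4 kcal/mol in electronic energy above the complex of the two partners at ωB97M-V/def2-TZVP//B3LYP-D3(BJ)/def2-SVP in the gas phase. The blind forecast of 28.0 kcal/mol for the barrier in electronic energy above the complex of the two partners at B3LYP-D3(BJ)/def2-SVP in the gas phase came out 17.9 kcal/mol too low.

How do the bonds run, together or one after the other? The blind forecast that H8-C8 would change before C6-H1 along the path has the numbers leaning in its favour: they put H8-C8 ahead, though not by enough on every measure for a firm call.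

Then H8-C8 and H1-N1, the two bonds that break: at 49% of the stretch of the path in which the bonds change the electronic energy at B3LYP-D3(BJ)/def2-SVP in the gas phase is 45.7 kcal/mol above the complex of the two partners, with C2-H8 at 1.36 Å (bond order 0.46), C6-H1 at 1.52 Å (0.33), H8-C8 at 1.37 Å (0.47), H1-N1 at 1.19 Å (0.59). At 49% of that stretch the path is not yet at its end: the energy there lies 71.2 kcal/mol above the minimum at the product end of the path. The calculation gives a -25.5 kcal/mol reaction energy in electronic energy between the minima at the two ends of the path at B3LYP-D3(BJ)/def2-SVP in the gas phase.

And how many stages does the path have? The blind forecast that the path would run in one stage holds: the path runs in one stage.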